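In `O=C(N/N=C/c1cccc([c:7]1[O-:3])C(C)(C)C)c1ccc(cc1)[N+](=O)[O-].[CH3:5][Br:1]>>c1ccc(/C=N/NC(=O)c2ccc([N+]([O-])=O)cc2)[c:7]([O:3][CH3:5])c1C(C)(C)C.[Br-:1]` the oxygen O3 bears the negative charge and sits on the ring carbon C7. The two ring neighbours of C7 carry a tert-butyl group on one side and, on the other, a side chain with a carbon-nitrogen double bond that runs on through a nitrogen-nitrogen bond to a carbonyl group and a second benzene ring with a nitro group. The other partner is small: C5 is a methyl carbon with Br1 as its only other neighbour. As drawn, O3-C5 forms and C5-Br1 breaks. In the product O3 is bonded to both C7 and C5 and is uncharged, and Br1 stands alone as bromide. What happens here is a displacement of halide from an alkyl halide by an aryloxide.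

How high is the saddle point of this step, and does one figure describe it when the kind of energy or the zero of the count is changed? A first figure needs a setting: counting starts at the isolated molecules, with gas-phase electronic energy, except where stated. The source of both energies and geometries is a neural network potential, OrbMol v2. The calculation gives the step a 4.6 kcal/mol barrier above the isolated molecules, in electronic energy. The path was traced from one starting conformer.

What does the next kind of energy on offer make of this? The treatment of low modes after Grimme places the entropy of each vibration between that of a harmonic oscillator and that of a free rotor, the softer the vibration the closer to the rotor, while zero-point energy and enthalpy stay harmonic. With it the step has a 17.8 kcal/mol barrier above the isolated molecules, in free energy (298 K and 1 atm, low modes treated after Grimme). Free energy in place of electronic energy lifts the barrier counted from the isolated molecules by 13.2 kcal/mol.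

From where is the barrier counted? Two partners offer a second zero, the minimum in which they lie bound to each other. For that zero the calculation gives a 16.1 kcal/mol barrier above the partners' complex, in electronic energy. The electronic barrier is 11.5 kcal/mol higher from the two partners' complex than from the separated molecules. The same saddle point, taken in the other kind of energy, has a 17.0 kcal/mol barrier above the partners' complex, in free energy. The potential was built to copy ωB97M-V in def2-TZVPD.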